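`CO/[CH:5]=[CH:8]/[CH:2]=[CH:3]/C.FC(F)(F)[CH:9]=[O:7]>>CO[C@H:5]1[CH:8]=[CH:2][C@@H:3](C)[C@@H:9](C(F)(F)F)[O:7]1`

`C/[CH:3]=[CH:2]/[CH:8]=[CH:5]/Cl.FC(F)(F)[CH:9]=[O:7]>>C[C@H:3]1[CH:2]=[CH:8][C@@H:5](Cl)[O:7][C@H:9]1C(F)(F)F`

The two reactions shown share their class: either one, taken from left to right as drawn, is a hetero-Diels-Alder reaction of a diene with a heterodienophile.

Both the methoxy member and the chloro member start from the same aldehyde, in which C9 carries the trifluoromethyl group and a double bond to O7, and from a diene chain C3, C2, C8, C5 with a methyl group on C3. On the left-hand side of the methoxy member stand the aldehyde and the diene with a methoxy group on C5, as two separate molecules. On the left-hand side of the chloro member stand the aldehyde and the diene with a chlorine atom on C5, again as two separate molecules. Each right-hand side is one molecule, a six-membered ring running C5, C8, C2, C3, C9, O7 and back to C5. C3-C9 forms between one diene end and the aldehyde carbon, and C5-O7 forms between the other diene end and the aldehyde oxygen. C3-C2 drops to a single bond, C8-C5 drops to a single bond, and C9-O7 drops to a single bond. C2-C8 rises to a double bond. The one group that is changed is the one on C5: methoxy in the methoxy member, chloro in the chloro member. On the left-hand side it sits on a diene end, an atom whose bonds change. On the right-hand side it sits on the same atom, now a ring carbon bonded to O7.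

The structures of reactants and products were optimised once, at B3LYP-D3(BJ)/def2-SVP, and both levels use them; lower means more negative or less positive, and a lower member is named only where the two differ by more than 1.0 kcal/mol; both reaction energies are defined alike: the difference between the separate, relaxed molecules of the two sides, with the left-hand side subtracted; gas phase and electronic energy are common to the four reaction energies.

For the reaction energy at M06-2X/def2-TZVP the calculation returns -35.0 kcal/mol for the methoxy member and -33.1 kcal/mol for the chloro member; the two differ by 1.9 kcal/mol, with the methoxy member the lower.

The reaction energies at ωB97M-V/def2-TZVP are -35.2 kcal/mol (the methoxy member) and -32.9 kcal/mol (the chloro member); the two differ by 2.3 kcal/mol, with the methoxy member the lower.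

The difference, the chloro member's reaction energy less the methoxy member's, is itself a reaction energy: that of a formal exchange, the chloro member's reaction run forwards and the methoxy member's run backwards.

The step from M06-2X/def2-TZVP to ωB97M-V/def2-TZVP changes the reaction energy of the methoxy member by -0.2 kcal/mol and that of the chloro member by +0.2 kcal/mol: the difference goes from +1.9 kcal/mol to +2.3 kcal/mol, a change of 0.4 kcal/mol.

For this class the count runs over 527 pairs, which draw on 530 reactions: by size, reaction energies shift by 0.7 kcal/mol in the median and differences change by 0.2 kcal/mol; eight in ten differences change by no more than 0.5 kcal/mol; of 373 pairs with a lower member at M06-2X/def2-TZVP, that member is still the lower at ωB97M-V/def2-TZVP in 354, the other one in none, and the call is too close in 19; this pair was itself counted.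

If the pair is a new one of this class, take the difference as it stands at M06-2X/def2-TZVP and use that value at ωB97M-V/def2-TZVP: eight pairs out of ten stay within 0.5 kcal/mol; in 354 of the 373 ranked pairs the lower member stays the same; for a single reaction energy the median shift is 0.7 kcal/mol, two times the difference's 0.2 kcal/mol or more; the 0.5 kcal/mol reflects how the differences scatter, not how accurate either level is.

This pair's own difference changes by 0.4 kcal/mol between the two settings, within the rule's 0.5 kcal/mol; at M06-2X/def2-TZVP as at ωB97M-V/def2-TZVP, the lower reaction energy belongs to the methoxy member.

How often such an estimate holds was counted on some computed cases of the class; for further cases it may hold less often.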